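Which groups sit at the reacting atoms of `C[S@@:6](=O)[O:3][CH2:8][C:7]#[C:9]c1cccc(Cl)c1>>C[S:6](=O)(=[O:3])[C:9](c1cccc(Cl)c1)=[C:7]=[CH2:8]`? In the reactant, S6 carries a methyl group, a doubly bonded oxygen and O3, and it is drawn with a defined configuration. O3 links S6 to the methylene carbon C8. C8 stands on the alkyne carbon C7, and the other alkyne carbon, C9, carries a phenyl ring with chlorine meta to the alkyne.

The step drawn here, read from left to right, is a [2,3] rearrangement of a propargyl sulfinate to an allenyl sulfone.

Which bonds change? C8-O3 breaks, and C9-S6 forms as a new bond. O3-S6 rises to a double bond, C7-C8 rises to a double bond, and the triple bond C9-C7 becomes a double bond. At the saddle point the reacting atoms form a ring of five atoms.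

What does the product hold that is new? S6 is now a sulfone sulfur with two doubly bonded oxygens. C9, C7 and C8 form an allene, with the sulfone and the chlorophenyl ring on C9 and a methylene end at C8.

Geometries from B3LYP-D3(BJ)/def2-SVP; on them electronic energies in the gas phase, barriers from the reactant at its lowest located minimum.

The barrier of this step: 33.4 kcal/mol at B3LYP-D3(BJ)/def2-SVP; 27.9 kcal/mol at ωB97M-V/def2-TZVP; the move, -5.5 kcal/mol. The moves of 85 steps computed alike in its class have the median -4.6 kcal/mol; eight of ten are found in the span from -6.4 kcal/mol to +0.5 kcal/mol: this step lies inside that span. The class moves by -4.6 kcal/mol in the median, by less than its allowance; on a single step the median may help or not; for a next step computed alike expect the barrier at ωB97M-V/def2-TZVP within 5.1 kcal/mol of its barrier at B3LYP-D3(BJ)/def2-SVP plus the class's median: in the class itself that held for eight of ten or more of the steps. With no median added, this step's two barriers, 33.4 kcal/mol and 27.9 kcal/mol, are 5.5 kcal/mol apart; the class's median added gives a sum of 28.8 kcal/mol, 0.9 kcal/mol away: within the allowance. This step belongs to the 85 steps counted.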